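`c1c[nH]c([C@@H]2C[CH2:2][c:6]3c2cc[cH:5][c:1]3-[c:10]2[cH:4][nH]n[c:8]2[CH3:3])n1`
`Fc1ccc(-n2n[cH:15][c:16]3c2nc[cH:17][c:11]3-[c:19]2[c:14]([CH3:13])ncn[cH:20]2)cc1`

A five-membered ring with two adjacent nitrogens hangs on a benzene ring by the single bond C10-C1 in `c1c[nH]c([C@@H]2C[CH2:2][c:6]3c2cc[cH:5][c:1]3-[c:10]2[cH:4][nH]n[c:8]2[CH3:3])n1`, molecule A. That benzene ring shares an edge with a second five-membered ring, all carbon, and an imidazole sits on one saturated carbon of it. Now the second drawing. A pyrimidine ring hangs by the single bond C19-C11 on a pyridine ring in `Fc1ccc(-n2n[cH:15][c:16]3c2nc[cH:17][c:11]3-[c:19]2[c:14]([CH3:13])ncn[cH:20]2)cc1`, molecule B. That pyridine ring shares an edge with a pyrazole, and one pyrazole nitrogen carries a benzene ring with a fluorine at its far end.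

Each shows the passage of two joined aromatic rings through a common plane. I put the two axes side by side. Here is what I find alike: on each axis, one partner is the six-membered ring of a fused pair. Every ring atom bonded to an axis carbon is a carbon too, and no nitrogen touches an axis carbon. Here is what differs: the other partner has five members in molecule A and six in molecule B. I set the imidazole and the fluorinated ring aside for now and look only at the atoms around each axis. Energies and structures were taken from the neural network potential OrbMol v2.

I begin with molecule A and count the flanking atoms, two on each side. Around C10-C1 of molecule A, C8 bears a methyl group, C4 bears a hydrogen, C6 belongs to a fused ring and C5 bears a hydrogen. Now I let the rings turn. Going through the plane brings C8 of molecule A past C5 and C4 past C6. The twist of one ring against the other of molecule A moves from about 40° through 8° at the transition state to about 50°. Which hydrogens meet on each edge? Where C8 of molecule A passes C5, H3···H5 closes to 2.11 Å at the saddle point, and where C4 of molecule A passes C6, H4···H2 closes to 1.97 Å in the transition state. I note that H2 sits on the saturated carbon bonded to C6, outside the aromatic ring. What happens at the axis bond and the angle beside it? C10-C1 of molecule A is 1.47 Å before the turn, 1.48 Å at the saddle and 1.47 Å after the turn. The angle C8-C10-C1 of molecule A reads 129° at the saddle, against 128° before the turn and 127° after the turn. The torsion C8-C10-C1-C6 of molecule A measures -170° in the transition structure.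

Molecule B gets the same reading, atom by atom. Around C19-C11 of molecule B, C20 bears a hydrogen, C14 bears a methyl group, C17 bears a hydrogen and C16 belongs to a fused ring. At the transition state C14 of molecule B faces C17 and C20 faces C16. The twist of one ring against the other of molecule B goes from about 55° before the turn to 0° at the saddle and to about 55° after the turn. On the edge where C14 of molecule B faces C17, the closest contact at the saddle point is H13···H17 at 1.98 Å, and on the edge where C20 of molecule B faces C16, the closest contact at the transition state is H20···H15 at 1.77 Å. I find H15 on the pyrazole carbon bonded to C16, and H20 on the pyrimidine carbon C20. Then I repeat the check along the axis. C19-C11 of molecule B reads 1.50 Å in the transition structure, against 1.48 Å before the turn and 1.48 Å after the turn. Before the turn the angle C19-C11-C16 of molecule B is 121°, at the transition state 124°, after the turn 121°. At the saddle point the dihedral angle C14-C19-C11-C16 of molecule B comes to 180°.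

The shapes are done, and I turn to the cost. The potential imitates ωB97M-V with def2-TZVPD. I fix my zero before I read anything. Gas-phase electronic energy is meant, measured from the first minimum. I read a barrier of 3.0 kcal/mol for molecule A and an 8.9 kcal/mol barrier for molecule B. One starting conformer of each molecule was followed. The end of molecule A lies at 0.8 kcal/mol against the start, which counts as level. End minus start of molecule B is 0.0 kcal/mol, too little to call one the lower. Which ring pair gets through the plane at less cost? Molecule A passes over a barrier 5.9 kcal/mol lower than that of molecule B. I hold that beside the two drawings, whole molecules and all. These molecules differ in more than the groups beside the axis. My map ends at this point. One transition state was computed in each molecule, and others may exist.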